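`[H]/N=[C:8]1\[C-:6](C)[C@H:2](C)[N@@H+:1]1O`

Student: How far does the barrier of this ring opening shift between two kinds of calculation, and what do I allow for on a next step of its kind?

Tutor: Start with the groups on the reacting atoms: N1 bears a hydrogen, a hydroxyl group and a positive charge, C2 a hydrogen and a methyl group, C6 a methyl group and a negative charge, and C8 an imine group. The reaction as drawn is `[H]/N=[C:8]1\[C-:6](C)[C@H:2](C)[N@@H+:1]1O>>[H]/N=[C:8](\[C:6](C)=[CH:2]/C)[NH:1]O`. A carbon-nitrogen bond breaks and a carbon-carbon single bond becomes a double bond: this pattern the step shares with the other members of its class, steps that start from one molecule, all from a public data set, all recomputed alike. Membership goes by the changing bonds and by which of them share an atom, not by what else the molecule bears; the largest member has 10 non-hydrogen atoms.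

The reactant is a single neutral molecule that carries both of those formal charges. N1, C2, C6 and C8 make up a four-membered ring, in which C2 and C8 each stand between the two charged atoms. The imine group stands outside the ring, its nitrogen bearing a hydrogen. C2 and N1 are stereocentres as drawn. In the step, N1-C2 breaks, which opens the ring, and C6-C2 rises to a double bond. The product is an open chain with no formal charges: C2 is now a doubly bonded carbon and no stereocentre, C6 is its doubly bonded partner and bears C8, and N1 is a neutral nitrogen attached to C8 alone among the carbons.

Barriers from the minimum at the reactant end of the path, in electronic energy, in the gas phase, on geometries optimised at B3LYP-D3(BJ)/def2-SVP. At M06-2X/def2-TZVP this step's barrier is 15.0 kcal/mol, at ωB97M-V/def2-TZVP 13.9 kcal/mol: a move by -1.1 kcal/mol. The class's own record, 87 steps computed alike: a median move of -0.9 kcal/mol, eight of ten from -1.5 kcal/mol to -0.3 kcal/mol: this step lies inside that span. The barrier at ωB97M-V/def2-TZVP of a next step computed alike is estimated by its barrier at M06-2X/def2-TZVP with the class's median added, give or take 0.6 kcal/mol: in the class itself that held for eight of ten or more of the steps. Left as it stands, this step's 15.0 kcal/mol at M06-2X/def2-TZVP lies 1.1 kcal/mol from its barrier at ωB97M-V/def2-TZVP; with the median added the sum reads 14.1 kcal/mol and misses by 0.2 kcal/mol: within the allowance. This step is itself among the 87 steps counted.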